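`C[S@@:3](=[O:9])[CH2:5][CH2:4]C=O>>C[S:3][OH:9].O=C[CH:4]=[CH2:5]`

`C[S@@:3](=[O:9])[CH2:5][CH2:4]c1ccco1>>C[S:3][OH:9].c1coc([CH:4]=[CH2:5])c1`

Each of the two reactions drawn here, read from left to right, is a sulfoxide syn elimination.

Same core in the formyl member and the 2-furyl member: a methyl sulfoxide in which S3 carries a methyl group, O9 and C5, with a two-carbon chain running from S3 through C5 to C4. C5 is a methylene carbon. C4 holds H4 and one further hydrogen, plus the group that differs. The reacting atoms are also the same in both: H4 passes from C4 to O9, so H4-O9 forms and H4-C4 breaks. C5-S3 breaks in the same step, S3-O9 drops to a single bond, and C4-C5 rises to a double bond. The methyl group stays on S3 throughout.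

The one changed group sits directly on C4, a reacting atom, two bonds away from S3. In the formyl member it is an aldehyde group, attached to C4 through its carbonyl carbon. In the 2-furyl member it is a furan ring, five atoms with one oxygen, attached to C4 through the ring carbon next to that oxygen. Both groups are drawn unchanged in the products. Each reaction gives the same sulfur product, methanesulfenic acid, with the former H4 on O9. The formyl member also gives acrolein, and the 2-furyl member gives the furan ring bearing C4-C5 as a vinyl group.

Either member's barrier starts from the reactant at its lowest located minimum; no structure is optimised anew for either level: the geometries are those of B3LYP-D3(BJ)/def2-SVP; electronic energy and the gas phase apply to every barrier here; gaps of 1.0 kcal/mol or less are left uncalled.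

The formyl member comes to a barrier of 13.7 kcal/mol at B3LYP-D3(BJ)/def2-SVP, the 2-furyl member to one of 19.3 kcal/mol: the two lie 5.6 kcal/mol apart, and the formyl member has the lower barrier.

For the formyl member the barrier at B3LYP-D3(BJ)/def2-TZVP is 19.6 kcal/mol, for the 2-furyl member it is 27.5 kcal/mol; between the two lies a gap of 7.9 kcal/mol, the formyl member being the lower.

The formyl member's barrier moves by +5.9 kcal/mol from B3LYP-D3(BJ)/def2-SVP to B3LYP-D3(BJ)/def2-TZVP, the 2-furyl member's by +8.2 kcal/mol: the gap (the 2-furyl member's barrier less the formyl member's) goes from +5.6 kcal/mol to +7.9 kcal/mol and so moves by 2.3 kcal/mol.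

For the 74 pairs counted in this class, which 69 reactions make up, a single barrier moves by a median of 6.2 kcal/mol, the gap of a pair by a median of 0.7 kcal/mol, signs left aside; eight of ten gaps stay within 1.5 kcal/mol; where the gap is called at B3LYP-D3(BJ)/def2-SVP, in 59 pairs, the order holds at B3LYP-D3(BJ)/def2-TZVP in 54, turns in none and is too close to call in 5; this pair is among those counted.

For a further pair of this class, what the gap is at B3LYP-D3(BJ)/def2-SVP serves as the estimate at B3LYP-D3(BJ)/def2-TZVP, and eight of ten stay within 1.5 kcal/mol of that; against a gap's 0.7 kcal/mol, a barrier's own median move is 6.2 kcal/mol: twice as much or more; none of these numbers says how accurate either level is.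

This pair's own move of the gap, 2.3 kcal/mol, lies beyond the 1.5 kcal/mol that covers eight cases of ten; the formyl member has the lower barrier at B3LYP-D3(BJ)/def2-SVP and at B3LYP-D3(BJ)/def2-TZVP alike: the order holds.

How often such an estimate holds was counted on some computed cases of the class; for further cases it may hold less often.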